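The forecaster had the two drawn structures, the list of bonds that change, the level and the medium. It had no number from the calculation. The reactant is `NC1[CH:6]=[CH:7][NH:4]C(=O)N1`, a six-membered ring in which N4 carries a hydrogen and stands between the carbonyl carbon and C7. The product is `N[C@H]1NC(=O)[N@@H+]2[CH-][C@H]12`, and the whole step reads `NC1NC(=O)[NH:4][CH:7]=[CH:6]1>>N[C@H]1NC(=O)[N@@H+:4]2[CH-:7][C@H:6]12`.

What must happen can be read from the drawings. N4-C6 forms, so N4, C7 and C6 make up a small ring fused to what remains of the old one. C7-C6 drops to a single bond. In the product as drawn, N4 bears a formal positive charge and C7 a formal negative one.

How costly would this be? The forecaster reasoned that the lone pair of N4 is shared with the neighbouring carbonyl group and with the double bond, and that freeing it for a bond to C6 should cost that stabilisation. It thought that C6 would be a poor target for a nucleophile, but mistakenly put this down to the amino group, which sits on a saturated carbon and, unlike N4, cannot donate into the double bond. To the forecaster, C7 would have only the neighbouring positive nitrogen to steady its negative charge. The forecaster expected separated charges with no medium around them to add to the cost, as should the closing of a small ring within a conjugated one. The barrier was expected to be very high.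

Where would the saddle point lie? The forecaster judged that the product should stand high above the reactant. It reasoned that the transition state should therefore look like the product, a late one. The new bond was expected to be shorter there than the separation in the reactant but still longer than a finished single bond.

Now the geometry. The optimised saddle point, where the reacting atoms form a ring of three, has N4-C6 measuring 1.82 Å at the transition state, and the closed ring has N4-C6 measuring 1.48 Å at the product end of the path. For this distance, the blind forecast of 1.85 Å for N4-C6 at the transition state was 0.03 Å too long, which counts as a hit.

How far has the bonding come at that point? One convention is needed: by bond order is meant the Wiberg bond order in the IAO basis, by charge the IAO charge, at B3LYP-D3(BJ)/def2-SVP. The calculation finds a bond order of 0.54 for N4-C6 at the transition state, beside a bond order of 1.33 for C7-C6 and a bond order of 0.84 for N4-C7. Counted as progress, N4-C6 stands at 56% of its change in bond order. The blind forecast that the transition state would be late does not hold: the transition state is central.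

How is the path built? The path has a single stage.

How high is the climb? A word on the energies: unless something else is named, an energy here is an electronic energy at ωB97M-V/def2-TZVP on geometries from B3LYP-D3(BJ)/def2-SVP in the gas phase, and a barrier is counted from the minimum at the reactant end of the path. The two ends of the path are separated by a reaction energy in electronic energy between the minima at the two ends of the path at ωB97M-V/def2-TZVP//B3LYP-D3(BJ)/def2-SVP in the gas phase that comes to 74.2 kcal/mol. The saddle point stands for a barrier of 92.0 kcal/mol in electronic energy above the minimum at the reactant end of the path at ωB97M-V/def2-TZVP//B3LYP-D3(BJ)/def2-SVP in the gas phase. The blind forecast of 72.0 kcal/mol for the barrier in electronic energy above the minimum at the reactant end of the path at ωB97M-V/def2-TZVP//B3LYP-D3(BJ)/def2-SVP in the gas phase was 20.0 kcal/mol too low.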